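Let's start with what is drawn: `O=[S:4]1CCCC1.C[C:3](=[O:8])[O:2][OH:5]>>O=[S:4]1(=[O:5])CCCC1.C[C:3]([OH:8])=[O:2]`. On the left, S4 sits in a ring of five atoms, with a ring methylene group on each side and one oxygen already on it. In the other partner, C3 carries a methyl group, a double bond to O8 and a single bond to O2; O2 is joined to O5, and O5 carries H5. Reading across the arrow, S4-O5 forms and H5-O8 forms, while O5-H5 breaks and O5-O2 breaks. O2-C3 rises to a double bond, and C3-O8 drops to a single bond. As drawn, from left to right, this step is an oxidation of a sulfoxide to a sulfone by a peracid.

Two questions go on the board. How high is the saddle point for all of this, and how far does that number differ from level to level? And what separates the minima at the two ends of the path at each of these levels?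

We have our geometries from B3LYP-D3(BJ)/def2-SVP: the saddle point and the minima on both sides are optimised there, in the gas phase, and every other level we discuss is a single point on those geometries. What follows is electronic energy at B3LYP-D3(BJ)/def2-SVP in the gas phase wherever nothing else is named, with each barrier counted from the complex of the two partners.

Before we write down any barrier, we take the shifts, going through the names in turn, one basis set and one functional after another. First on our list, set against B3LYP-D3(BJ)/def2-SVP, B3LYP-D3(BJ)/def2-TZVP//B3LYP-D3(BJ)/def2-SVP lowers the barrier, counted from the complex of the two partners, by 1.6 kcal/mol, both in electronic energy in the gas phase. Next, set against B3LYP-D3(BJ)/def2-SVP, B3LYP/6-31G(d)//B3LYP-D3(BJ)/def2-SVP lowers the barrier, counted from the complex of the two partners, by 1.5 kcal/mol, both in electronic energy in the gas phase. With the third name, set against B3LYP-D3(BJ)/def2-SVP, PBE0-D3(BJ)/def2-SVP//B3LYP-D3(BJ)/def2-SVP raises the barrier, counted from the complex of the two partners, by 2.8 kcal/mol, both in electronic energy in the gas phase. Finally, set against B3LYP-D3(BJ)/def2-SVP, M06-2X/6-31G(d)//B3LYP-D3(BJ)/def2-SVP raises the barrier, counted from the complex of the two partners, by 12.4 kcal/mol, both in electronic energy in the gas phase.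

Now the barriers themselves, in the same sequence. Our starting entry for this saddle point is a barrier of 12.2 kcal/mol in electronic energy above the complex of the two partners at B3LYP-D3(BJ)/def2-SVP in the gas phase. Beside it we write a barrier of 10.6 kcal/mol in electronic energy above the complex of the two partners at B3LYP-D3(BJ)/def2-TZVP//B3LYP-D3(BJ)/def2-SVP in the gas phase. The next line carries a barrier of 10.7 kcal/mol in electronic energy above the complex of the two partners at B3LYP/6-31G(d)//B3LYP-D3(BJ)/def2-SVP in the gas phase. Then comes a barrier of 15.0 kcal/mol in electronic energy above the complex of the two partners at PBE0-D3(BJ)/def2-SVP//B3LYP-D3(BJ)/def2-SVP in the gas phase. The last line of this column holds a barrier of 24.6 kcal/mol in electronic energy above the complex of the two partners at M06-2X/6-31G(d)//B3LYP-D3(BJ)/def2-SVP in the gas phase.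

That leaves our second question, on the far side of the saddle point, where O5 sits on S4 and H5 sits on O8. For the geometry's own level we note a reaction energy in electronic energy between the minima at the two ends of the path at B3LYP-D3(BJ)/def2-SVP in the gas phase that comes to -63.6 kcal/mol. Beside it goes a reaction energy in electronic energy between the minima at the two ends of the path at B3LYP-D3(BJ)/def2-TZVP//B3LYP-D3(BJ)/def2-SVP in the gas phase that comes to -76.7 kcal/mol. The next line carries a reaction energy in electronic energy between the minima at the two ends of the path at B3LYP/6-31G(d)//B3LYP-D3(BJ)/def2-SVP in the gas phase that comes to -63.0 kcal/mol. Then we have a reaction energy in electronic energy between the minima at the two ends of the path at PBE0-D3(BJ)/def2-SVP//B3LYP-D3(BJ)/def2-SVP in the gas phase that comes to -67.3 kcal/mol. The column closes with a reaction energy in electronic energy between the minima at the two ends of the path at M06-2X/6-31G(d)//B3LYP-D3(BJ)/def2-SVP in the gas phase that comes to -66.8 kcal/mol.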